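Let us start with what is drawn. In `CC(=O)[C:8]#[N+:7][O-:4]` the carbon C8 carries an acetyl group and is triply bonded to N7, which bears a formal positive charge next to the negative O4. In `CNC(=O)[CH:6]=[CH2:3]` the alkene carbon C6 carries the methylamide carbonyl, while C3 is a plain methylene end. The product `CNC(=O)[C@@H:6]1[O:4][N:7]=[C:8](C(C)=O)[CH2:3]1` tells us what has to happen. The bond C8-C3 forms and the bond O4-C6 forms, so a ring of five atoms closes. C8-N7 drops to a double bond and C3-C6 drops to a single bond.

What would one say with nothing but these drawings? The forecaster reasoned that two pi bonds are traded for two sigma bonds, so the step should release a great deal of energy. It thought that the release would be trimmed by the alkene giving up its conjugation with the amide carbonyl and by the cost of a new small ring. It reasoned that the ketone conjugated with the new carbon-nitrogen double bond should give something back. On the climb, the forecaster argued that the acetyl group and the amide carbonyl both pull electrons away, so the orbital match of the partners would be imperfect. It expected the barrier to stand somewhat above that of an unadorned dipole with a simple alkene, yet it judged the dipole to be reactive enough to keep the climb small.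

Now we need a convention: barriers are counted from the separated molecules; unless something else is named they are given in electronic energy, in the gas phase, at ωB97M-V/def2-TZVP//B3LYP-D3(BJ)/def2-SVP. For our saddle point we write on the board a 9.7 kcal/mol barrier in electronic energy above the separated molecules at ωB97M-V/def2-TZVP//B3LYP-D3(BJ)/def2-SVP in the gas phase. The blind forecast of 12.5 kcal/mol for the barrier in electronic energy above the separated molecules at ωB97M-V/def2-TZVP//B3LYP-D3(BJ)/def2-SVP in the gas phase was 2.8 kcal/mol too high. Across the whole step we get a reaction energy in electronic energy between the separate, relaxed molecules of the two sides at ωB97M-V/def2-TZVP//B3LYP-D3(BJ)/def2-SVP in the gas phase that comes to -56.5 kcal/mol. As to that energy balance, the blind forecast of -46.0 kcal/mol for the reaction energy in electronic energy between the separate, relaxed molecules of the two sides at ωB97M-V/def2-TZVP//B3LYP-D3(BJ)/def2-SVP in the gas phase was 10.5 kcal/mol too high.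

The same saddle point carries other labels too. With the vibrational ground level included we have a 10.7 kcal/mol barrier in electronic energy with zero-point energy above the separated molecules at ωB97M-V/def2-TZVP//B3LYP-D3(BJ)/def2-SVP in the gas phase. Next comes a 10.1 kcal/mol barrier in enthalpy above the separated molecules at ωB97M-V/def2-TZVP//B3LYP-D3(BJ)/def2-SVP in the gas phase. The free energy of activation is the free energy of the saddle point minus that of the starting molecules, thermal and entropic terms included at a stated temperature and standard state. Here that means a 23.2 kcal/mol barrier in free energy (harmonic, 1 atm) above the separated molecules at ωB97M-V/def2-TZVP//B3LYP-D3(BJ)/def2-SVP in the gas phase. Treating the soft vibrations differently, we find a 24.2 kcal/mol barrier in free energy (low modes after Grimme, 1 atm) above the separated molecules at ωB97M-V/def2-TZVP//B3LYP-D3(BJ)/def2-SVP in the gas phase. Changing the standard state leaves us with a 22.3 kcal/mol barrier in free energy (low modes after Grimme, 1 M) above the separated molecules at ωB97M-V/def2-TZVP//B3LYP-D3(BJ)/def2-SVP in the gas phase.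

Then the method, on fixed geometries: with the saddle point and the minima on both sides kept as optimised at B3LYP-D3(BJ)/def2-SVP, the barrier in electronic energy above the separated molecules in the gas phase comes to 4.6 kcal/mol at B3LYP-D3(BJ)/def2-SVP, 8.5 kcal/mol at M06-2X/6-31G(d), 7.1 kcal/mol at PBE0-D3(BJ)/def2-TZVP, 11.3 kcal/mol at ωB97X-D/def2-TZVP and 9.7 kcal/mol at ωB97M-V/def2-TZVP. Last, the surroundings, polar medium on the board: going from the gas phase to the SMD (solvation model based on density) continuum model of acetonitrile at B3LYP-D3(BJ)/def2-SVP, in electronic energy, raises the barrier, counted from the separated molecules, by 1.1 kcal/mol. For the other medium, going from the gas phase to the SMD (solvation model based on density) continuum model of toluene at B3LYP-D3(BJ)/def2-SVP, in electronic energy, raises the barrier, counted from the separated molecules, by 1.2 kcal/mol.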